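What happens when two molecules of formic acid meet in this step, how high is its barrier, and what margin do I keep on a further step of the same kind?

Start from the drawing, where each reacting carbon carries a hydroxyl group and a doubly bonded oxygen: `O=[CH:9]O.O[CH:4]=[O:3]>>O=[C:9](O)[CH:4](O)[OH:3]`. In this step, as in every member of its class, a carbon-carbon bond forms, a hydrogen-oxygen bond forms, a carbon-hydrogen bond breaks and a carbon-oxygen double bond becomes a single bond; the members are steps that start from two molecules, all from a public data set and recomputed here. The class takes in which changing bonds share an atom and leaves out all else in a structure; in size the members go up to 10 non-hydrogen atoms.

C9 also bears the hydrogen H9, and its own oxygens stand outside the changing bonds. C4 bears a hydrogen as well, and its doubly bonded oxygen is O3, the atom that receives H9. The two molecules are one compound in two roles: one gives up the hydrogen on its carbon, and the other takes a hydrogen on its oxygen. The C9-H9 bond breaks, and the H9-O3 bond forms. The new C9-C4 bond joins the two carbons, and C4-O3 drops to a single bond. At the saddle point C9, H9, O3 and C4 make up the ring of four reacting atoms. In the product `O=[C:9](O)[CH:4](O)[OH:3]`, a carboxylic acid group at C9 is linked to C4, which now bears two hydroxyl groups and one hydrogen; O3 with H9 is one of those hydroxyl groups.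

B3LYP-D3(BJ)/def2-SVP for energies, geometries and harmonic frequencies alike, ideal gases at 298.15 K and 1 atm each; in this class two molecules meet at the saddle point, and barriers count from the separated molecules. To the electronic barrier are added the changes in zero-point energy and thermal enthalpy and the entropy term, which is minus the temperature times the change in entropy. This step's barrier goes from 69.2 kcal/mol in electronic energy to 79.6 kcal/mol in free energy: by +10.4 kcal/mol. Two molecules become one unit at the saddle point, so free motion turns into vibration: the entropy term alone comes to +11.4 kcal/mol. 86 steps counted for the class: a median correction of +9.3 kcal/mol, four in five between +7.4 kcal/mol and +10.7 kcal/mol; this step's correction lies inside that range. To estimate a further step of this class, add 9.3 kcal/mol to its electronic barrier and expect to be within 1.9 kcal/mol, as for at least four in five counted steps. Here: 78.5 kcal/mol by the sum, 79.6 kcal/mol by the calculation: 1.1 kcal/mol apart, inside the margin.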